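`c1ccc([C:10]2=[C:9](C3OCCO3)[C:5](=[O:4])[C:1](=[O:2])[O:3]2)cc1>>[O+:2]#[C-:1].c1ccc([C:10](=[O:3])[C:9](C2OCCO2)=[C:5]=[O:4])cc1`

`O=C(C(F)(F)F)[C:9]1=[C:10](c2ccccc2)[O:3][C:1](=[O:2])[C:5]1=[O:4]>>[O+:2]#[C-:1].O=C(C(F)(F)F)[C:9]([C:10](c1ccccc1)=[O:3])=[C:5]=[O:4]`

Read from left to right, both reactions drawn here are of one class: each is a loss of carbon monoxide from a furan-2,3-dione to an alpha-oxoketene.

One thing differs between the two drawings: the group on C9. The 1,3-dioxolan-2-yl member has a saturated five-membered ring there, two oxygens and three carbons, bonded to C9 through the carbon that stands between the two oxygens. The trifluoroacetyl member has a ketone carbonyl there, its carbon bonded to C9 and to a trifluoromethyl group. The rest of the drawing is shared. The reactant in both is built on a five-membered ring of C1, O3, C10, C9 and C5. C1 is the lactone carbonyl carbon and carries O2, C5 is the ketone carbon and carries O4, C10 carries a phenyl group, and a double bond joins C9 and C10. Two bonds break, O3-C1 and C1-C5, and none forms as drawn. The ring opens and C1 leaves with O2 as carbon monoxide, with C1-O2 rising to a triple bond. In the other fragment, O3-C10 rises to a double bond, C9-C10 drops to a single bond, and C5-C9 rises to a double bond. C10 is now a benzoyl carbon, and C9, C5 and O4 make up the ketene. The changed group sits on C9, which is neither end of a breaking bond. C9 is next to C5, one end of the breaking C1-C5. The ketene product carries the group on C9, beside the benzoyl group.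

The barriers are told in electronic energy, all of them at B3LYP-D3(BJ)/def2-SVP; the energies in both media rest on the geometries optimised in the gas phase; gaps of 1.0 kcal/mol or less are left uncalled; the two barriers have one kind of zero: the reactant at its lowest located minimum.

In the gas phase the barrier is 32.4 kcal/mol for the 1,3-dioxolan-2-yl member and 30.4 kcal/mol for the trifluoroacetyl member; the trifluoroacetyl member's is the lower by 2.0 kcal/mol.

In a conductor-like polarizable continuum model of toluene one finds a barrier of 33.9 kcal/mol for the 1,3-dioxolan-2-yl member and of 31.4 kcal/mol for the trifluoroacetyl member, a gap of 2.5 kcal/mol with the trifluoroacetyl member as the lower.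

Set against the gas phase, the conductor-like model of toluene moves the 1,3-dioxolan-2-yl member's barrier by +1.5 kcal/mol and the trifluoroacetyl member's by +1.0 kcal/mol; the gap, the trifluoroacetyl member's barrier less the 1,3-dioxolan-2-yl member's, goes from -2.0 kcal/mol to -2.5 kcal/mol: a move of 0.5 kcal/mol.

With 345 pairs of 238 reactions of this class counted, the median size of a barrier's move is 1.6 kcal/mol, that of a gap's move 0.2 kcal/mol; 0.5 kcal/mol or less holds for eight of ten gaps; counted over the 196 pairs whose gap is called in the gas phase: the same order in the conductor-like model of toluene in 185, the other order in none, too close to call in 11; this pair is one of those counted.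

For a further pair of this class, the gap in the conductor-like model of toluene is estimated as the gap in the gas phase, plus or minus 0.5 kcal/mol in eight cases of ten; a single barrier is another matter: its median move, 1.6 kcal/mol, is at least twice the gap's, 0.2 kcal/mol; how true the continuum model is lies outside these numbers.

The gap of this pair moves by 0.5 kcal/mol, which lies within the 0.5 kcal/mol of eight in ten; the order of the two holds, with the trifluoroacetyl member the lower in the gas phase as in the conductor-like model of toluene.

How often such an estimate holds was counted on some computed cases of the class; for further cases it may hold less often.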